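Which bonds have to be made and broken in `C/[CH:1]=[CH:8]/[CH-:6][N+:2](c1ccc([N+](=O)[O-])cc1)=[CH2:3]>>C[C@@H:1]1[CH2:3][N:2](c2ccc([N+](=O)[O-])cc2)[CH:6]=[CH:8]1`? C3-C1 is the one bond drawn as forming, and no bond is drawn as breaking. N2-C3 drops to a single bond. C8-C1 drops to a single bond, and C6-C8 rises to a double bond. The reactant carries a formal positive charge on N2 and a formal negative charge on C6; the product carries neither. C1 bears a methyl group and N2 a nitrophenyl group on both sides of the arrow.

The step drawn here, read from left to right, is a 1,5-electrocyclisation of a C-vinyl azomethine ylide.

A sceptic wants three things settled before any number for this step is trusted. How high is the saddle point above the reactant? From which zero is that height taken? And how firmly does the figure stay put when level and medium are changed?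

Energies are given in electronic energy at ωB97M-V/def2-TZVP//B3LYP-D3(BJ)/def2-SVP in the gas phase and a barrier is counted from the reactant at its lowest located minimum, unless something else is named. For the closure of C3-C1, the calculation finds a barrier that comes to 7.5 kcal/mol in electronic energy above the reactant at its lowest located minimum at ωB97M-V/def2-TZVP//B3LYP-D3(BJ)/def2-SVP in the gas phase.

Is that zero the proper one to count from? The minimum at the reactant end of the path is a starting point of its own, and it has to be checked separately. The saddle point carries a barrier that comes to 7.5 kcal/mol in electronic energy above the minimum at the reactant end of the path at ωB97M-V/def2-TZVP//B3LYP-D3(BJ)/def2-SVP in the gas phase.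

Next comes the level. Does the height depend on the method used for the energy, with the geometries held as they are? On the geometries optimised at B3LYP-D3(BJ)/def2-SVP, the saddle point's and those of the minima on both sides, the barrier in electronic energy above the reactant at its lowest located minimum in the gas phase comes to 7.6 kcal/mol at B3LYP-D3(BJ)/def2-SVP, 8.5 kcal/mol at M06-2X/def2-TZVP, 7.7 kcal/mol at ωB97X-D/def2-SVP and 7.5 kcal/mol at ωB97M-V/def2-TZVP. Each value then has to be held against the level that the geometries came from. Going from B3LYP-D3(BJ)/def2-SVP to M06-2X/def2-TZVP//B3LYP-D3(BJ)/def2-SVP, in electronic energy in the gas phase, moves the barrier, counted from the reactant at its lowest located minimum, by 0.9 kcal/mol: the two values count as about the same. Going from B3LYP-D3(BJ)/def2-SVP to ωB97X-D/def2-SVP//B3LYP-D3(BJ)/def2-SVP, in electronic energy in the gas phase, moves the barrier, counted from the reactant at its lowest located minimum, by 0.1 kcal/mol: the two values count as about the same.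

A last test remains. What does a surrounding continuum do to the height? The calculation tries four continuum models, two for each of two solvents. For one solvent, the barrier, counted from the reactant at its lowest located minimum, moves by 0.0 kcal/mol on the way from the gas phase into a conductor-like polarizable continuum model of acetonitrile, at B3LYP-D3(BJ)/def2-SVP, in electronic energy: the two values count as about the same. With its second model, the barrier, counted from the reactant at its lowest located minimum, moves by 0.3 kcal/mol on the way from the gas phase into the SMD (solvation model based on density) continuum model of acetonitrile, at B3LYP-D3(BJ)/def2-SVP, in electronic energy: the two values count as about the same. For the other solvent, the barrier, counted from the reactant at its lowest located minimum, moves by 0.0 kcal/mol on the way from the gas phase into a conductor-like polarizable continuum model of toluene, at B3LYP-D3(BJ)/def2-SVP, in electronic energy: the two values count as about the same. With its second model, the barrier, counted from the reactant at its lowest located minimum, moves by 0.2 kcal/mol on the way from the gas phase into the SMD (solvation model based on density) continuum model of toluene, at B3LYP-D3(BJ)/def2-SVP, in electronic energy: the two values count as about the same.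

Where does the step lead? The product `C[C@H]1C=CN(c2ccc([N+](=O)[O-])cc2)C1` holds a five-membered ring, and the formal charges are gone. The step ends with a -46.8 kcal/mol reaction energy in electronic energy between the minima at the two ends of the path at B3LYP-D3(BJ)/def2-SVP in the gas phase. The path shows a -52.2 kcal/mol reaction energy in electronic energy between the minima at the two ends of the path at ωB97M-V/def2-TZVP//B3LYP-D3(BJ)/def2-SVP in the gas phase.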